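`CC[N-:5]/[N+:3](C)=[N:7]/C.C[C:8]#[CH:4]>>CC[N:5]1[N:3](C)[N:7](C)[C:8](C)=[CH:4]1`

`C/[N:7]=[N+:3](\C)[N-:5]C(=O)C(F)(F)F.C[C:8]#[CH:4]>>C[N:7]1[N:3](C)[N:5](C(=O)C(F)(F)F)[CH:4]=[C:8]1C`

The pair shown is made of two reactions of a single class: each time, from left to right as drawn, a 1,3-dipolar cycloaddition of an azimine to an alkyne.

Both the ethyl member and the trifluoroacetyl member start from the same alkyne, with a methyl group on C8 and a hydrogen on C4, and from an azimine with a chain of three nitrogens, N5, N3 and N7, carrying one methyl group on N3 and one on N7. These two separate molecules make up the left-hand side of each reaction, and the azimine has a positive formal charge on N3 and a negative one on N5. On the right-hand side stands one molecule, a ring of five atoms running N5, N3, N7, C8, C4, with no formal charges. The right-hand side has two bonds that the left-hand side lacks: N7-C8 and N5-C4. N7-N3 drops to a single bond, and C8-C4, a triple bond on the left, is a double bond on the right. The one group that changes is an ethyl group in the ethyl member and a trifluoroacetyl group in the trifluoroacetyl member. It is bonded directly to N5, an atom whose bonds change, at the end of the chain on the left-hand side and as a ring substituent on the right-hand side.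

A reaction energy is, for both members, the difference between the separate, relaxed molecules of the two sides, left-hand side subtracted from right-hand side; the four reaction energies are electronic energies, computed for the gas phase; at neither level is a structure relaxed again: reactants and products stand as optimised at B3LYP-D3(BJ)/def2-SVP; which member has the lower, that is the more negative, reaction energy is said only for differences above 1.0 kcal/mol.

At B3LYP-D3(BJ)/def2-SVP the ethyl member shows a reaction energy of -53.6 kcal/mol, the trifluoroacetyl member one of -62.4 kcal/mol: a difference of 8.8 kcal/mol, and the trifluoroacetyl member lies lower.

For the reaction energy at B3LYP-D3(BJ)/def2-TZVP the calculation returns -45.6 kcal/mol for the ethyl member and -53.3 kcal/mol for the trifluoroacetyl member, so that the trifluoroacetyl member lies 7.7 kcal/mol lower.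

Subtracting the ethyl member's reaction energy from the trifluoroacetyl member's gives the energy of a formal exchange: the trifluoroacetyl member's reaction forwards, the ethyl member's backwards.

The shifts from B3LYP-D3(BJ)/def2-SVP to B3LYP-D3(BJ)/def2-TZVP are +8.0 kcal/mol (the ethyl member) and +9.1 kcal/mol (the trifluoroacetyl member); the difference between the two changes by 1.1 kcal/mol, from -8.8 kcal/mol to -7.7 kcal/mol.

Within the class (590 counted pairs from 390 reactions), by size, reaction energies shift by 9.5 kcal/mol in the median and differences change by 1.1 kcal/mol; eight in ten differences change by no more than 1.8 kcal/mol; for the 463 pairs that can be ranked at B3LYP-D3(BJ)/def2-SVP, the ranking at B3LYP-D3(BJ)/def2-TZVP is the same in 425, reversed in none and too close to call in 38; this pair is one of the pairs counted for the class.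

Given a further pair from this class, no correction is applied: the difference at B3LYP-D3(BJ)/def2-SVP is taken over at B3LYP-D3(BJ)/def2-TZVP, and eight times out of ten that misses by 1.8 kcal/mol or less; of the 463 ranked pairs the ranking survives in 425; single reaction energies are shifted at least twice as much, 9.5 kcal/mol against 1.1 kcal/mol in the median; the 1.8 kcal/mol reflects how the differences scatter, not how accurate either level is.

For this pair the rule is off by 1.1 kcal/mol, a miss within the 1.8 kcal/mol that covers eight pairs in ten; at B3LYP-D3(BJ)/def2-SVP as at B3LYP-D3(BJ)/def2-TZVP, the lower reaction energy belongs to the trifluoroacetyl member.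

How often such an estimate holds was counted on some computed cases of the class; for further cases it may hold less often.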